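`CCC(=O)c1cnc[c:3]([N:2]=[N+:9]=[N-:4])[n:8]1`

The reactant carries an azide group on C3 of a six-membered ring that holds two nitrogen atoms. The group is attached through N2, with N9 in its middle and N4 at its end; N9 bears a formal positive charge and N4 a formal negative one. N8 is a ring atom bonded to C3. The other ring neighbour of N8 is the carbon that bears the propanoyl group. The step is drawn as `CCC(=O)c1cnc[c:3]([N:2]=[N+:9]=[N-:4])[n:8]1>>CCC(=O)c1cnc[c:3]2[n:2][n:9][n:4][n:8]12`. The new bond is N8-N4. The drawn product has a five-membered ring fused to the six-membered one. As drawn, from left to right, this step is an azide-tetrazole ring closure.

How high is the saddle point between these two structures? Does its height stay one number when the kind of energy changes, and from where is it counted? For the discussion of these questions, energies are given in electronic energy at ωB97M-V/def2-TZVP//B3LYP-D3(BJ)/def2-SVP in the gas phase and a barrier is counted from the reactant at its lowest located minimum, unless something else is named. The reference value is a 21.4 kcal/mol barrier at ωB97M-V/def2-TZVP//B3LYP-D3(BJ)/def2-SVP in the gas phase, in electronic energy, above the reactant at its lowest located minimum.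

The kinds of energy can now be taken in turn. With zero-point energy, the climb comes out as a 20.9 kcal/mol barrier at ωB97M-V/def2-TZVP//B3LYP-D3(BJ)/def2-SVP in the gas phase, in electronic energy with zero-point energy, above the reactant at its lowest located minimum. At B3LYP-D3(BJ)/def2-SVP in the gas phase, electronic energy with zero-point energy in place of electronic energy moves the barrier, counted from the reactant at its lowest located minimum, by 0.5 kcal/mol: the two values count as about the same. Enthalpy brings a 20.2 kcal/mol barrier at ωB97M-V/def2-TZVP//B3LYP-D3(BJ)/def2-SVP in the gas phase, in enthalpy, above the reactant at its lowest located minimum. At B3LYP-D3(BJ)/def2-SVP in the gas phase, enthalpy in place of electronic energy lowers the barrier, counted from the reactant at its lowest located minimum, by 1.2 kcal/mol. The harmonic free energy gives a 22.0 kcal/mol barrier at ωB97M-V/def2-TZVP//B3LYP-D3(BJ)/def2-SVP in the gas phase, in free energy (harmonic, 1 atm), above the reactant at its lowest located minimum.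

The treatment of low modes after Grimme assigns each vibration an entropy between that of a harmonic oscillator and that of a free rotor, closer to the rotor the softer the vibration, while zero-point energy and enthalpy stay harmonic. Treated in this way, the free energy yields a 21.6 kcal/mol barrier at ωB97M-V/def2-TZVP//B3LYP-D3(BJ)/def2-SVP in the gas phase, in free energy (low modes after Grimme, 1 atm), above the reactant at its lowest located minimum. A change of standard state remains to be considered. The harmonic free energy then comes to a 22.0 kcal/mol barrier at ωB97M-V/def2-TZVP//B3LYP-D3(BJ)/def2-SVP in the gas phase, in free energy (harmonic, 1 M), above the reactant at its lowest located minimum. The Grimme treatment gives a 21.6 kcal/mol barrier at ωB97M-V/def2-TZVP//B3LYP-D3(BJ)/def2-SVP in the gas phase, in free energy (low modes after Grimme, 1 M), above the reactant at its lowest located minimum.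

The starting point of the count is the remaining question. Every barrier so far starts from the reactant at its lowest located minimum. The minimum at the reactant end of the path is a starting point of its own, and counting from there, the calculation has a 21.4 kcal/mol barrier at ωB97M-V/def2-TZVP//B3LYP-D3(BJ)/def2-SVP in the gas phase, in electronic energy, above the minimum at the reactant end of the path.

The step leads to the fused product. It has a reaction energy of 0.2 kcal/mol at ωB97M-V/def2-TZVP//B3LYP-D3(BJ)/def2-SVP in the gas phase, in electronic energy, between the minima at the two ends of the path. It also has a reaction energy of 5.4 kcal/mol at B3LYP-D3(BJ)/def2-SVP in the gas phase, in electronic energy, between the minima at the two ends of the path.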